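On seeing the structures, the forecaster thought that the step should be costly. The reactant `C[c:1]1[o:7][c:2](=O)[nH][c:5]1N` is a five-membered ring in which O7 links C1 to the carbonyl carbon C2. The product `C[C:1](=[O:7])[C:5]1(N)N[C:2]1=O` is a three-membered ring made of C5, the ring nitrogen and C2, and C5 carries both an amino group and an acetyl group. Reading one drawing against the other, C2-O7 breaks and C2-C5 forms. C1-O7 rises to a double bond, and C5-C1 drops to a single bond. The four reacting atoms C1, C5, C2 and O7 form a ring at the saddle point.

The forecaster reasoned that the delocalization of the planar heterocycle would be given up on the way to a small ring. It reasoned that the new ketone at C1 would repay only part of that cost, and it thought that the amino and methyl groups could not offset the rest. A high barrier was therefore expected. The forecaster argued that a reaction so costly in energy should have a transition state close to the product in character. It pictured C2 moving toward C5 while its link to the ring oxygen would be largely cut. The two partial bonds were expected to have roughly equal lengths.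

The geometry comes before the energies. The calculation places the saddle point at lengths of 2.11 Å for C2-C5 and 2.33 Å for C2-O7 at the transition state, and its reactive mode has a single imaginary frequency of 234i cm-1. For reference, the calculation gives C2-O7 measuring 1.38 Å at the reactant end of the path and C2-C5 measuring 1.50 Å at the product end of the path. For what comes next, charges are IAO charges and bond orders are Wiberg bond orders in the IAO basis, at B3LYP-D3(BJ)/def2-SVP. At the saddle point the calculation finds that C2-O7 stands at 88% of its change in bond order at the transition state, whereas C2-C5 stands at 22% of its change in bond order. The mean of the two is also available: on average the two forming and breaking bonds stand at 55% of their change in bond order. The calculation also gives a synchronicity of 0.39 at the transition state. As for the course of events, along the path C2-O7 changes before C2-C5, and the path runs in one stage. The oxygen that is released carries a charge of -0.31 e on O7 at the reactant end of the path and a charge of -0.54 e on O7 at the transition state.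

On the energies, energies are given in electronic energy at ωB97M-V/def2-TZVP//B3LYP-D3(BJ)/def2-SVP in the gas phase, unless something else is named, and a barrier is counted from the minimum at the reactant end of the path. The calculation gives a 63.5 kcal/mol barrier in electronic energy above the minimum at the reactant end of the path at ωB97M-V/def2-TZVP//B3LYP-D3(BJ)/def2-SVP in the gas phase. Across the whole step it gives a reaction energy of 37.8 kcal/mol in electronic energy between the minima at the two ends of the path at ωB97M-V/def2-TZVP//B3LYP-D3(BJ)/def2-SVP in the gas phase.

The verdicts can now be taken item by item. On the height of the climb, the blind forecast of 62.0 kcal/mol for the barrier in electronic energy above the minimum at the reactant end of the path at ωB97M-V/def2-TZVP//B3LYP-D3(BJ)/def2-SVP in the gas phase came out 1.5 kcal/mol too low, which counts as a hit. On the place of the saddle point along the path, the blind forecast that the transition state would be late does not hold: this is a central transition state. On the new carbon-carbon contact, the blind forecast of 2.00 Å for C2-C5 at the transition state came out 0.11 Å too short, which counts as a hit. On the carbon-oxygen separation, the forecast of 1.95 Å for C2-O7 came out 0.38 Å too short.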